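`C[C:9](C)=[S+:5][O-:3].CO/[CH:8]=[CH:2]/C=O`

Which bonds have to be made and broken among C9, S5, O3, C8 and C2 in this reaction: `C[C:9](C)=[S+:5][O-:3].CO/[CH:8]=[CH:2]/C=O>>CO[C@H:8]1[C:9](C)(C)[S:5][O:3][C@@H:2]1C=O`? As drawn, from left to right, this step is a 1,3-dipolar cycloaddition of a sulfine (a thiocarbonyl oxide) to an alkene. You need two new bonds, C9-C8 and O3-C2, and none of the drawn connections is cut outright.

Now look at the partners. What is the sulfine here? It is `C[C:9](C)=[S+:5][O-:3]`: C9 carries two methyl groups and a double bond to S5, and S5 carries O3. The drawing puts a positive formal charge on S5 and a negative one on O3. And the alkene? It is `CO/[CH:8]=[CH:2]/C=O`, with a methoxy group and one hydrogen on C8, a formyl group and one hydrogen on C2, and the methoxy and formyl groups trans across the double bond.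

What becomes of the two double bonds? C9-S5 drops to a single bond, and C8-C2 drops to a single bond. S5 and O3 remain bonded to each other. Which ends meet? C9 meets C8, the carbon with the methoxy group, and O3 meets C2, the carbon with the formyl group. The transition state is endo, with the formyl group s-trans to the C8-C2 double bond, and at that saddle point the reacting atoms form a ring of five atoms.

What is new in the product, `CO[C@@H:8]1[C@@H:2](C=O)[O:3][S:5][C:9]1(C)C`? You now have a saturated ring of five atoms, with S5 and O3 as neighbours and neither formal charge left. C9 keeps its two methyl groups and now bears C8 as well, while C8 and C2 are drawn as stereocentres.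

Electronic energies in the gas phase, barriers from the separated molecules; both levels on geometries from B3LYP-D3(BJ)/def2-SVP. This step's barrier reads 34.0 kcal/mol at M06-2X/def2-TZVP and 33.9 kcal/mol at ωB97M-V/def2-TZVP, a move by -0.1 kcal/mol. The 423 steps of its class computed alike show +0.3 kcal/mol in the median for that change, eight of ten between -0.3 kcal/mol and +0.8 kcal/mol: this step lies inside that span. A small median move, +0.3 kcal/mol: on a next step of this class computed alike allow for 0.6 kcal/mol around the barrier at M06-2X/def2-TZVP with the median added: so near the sum came to the barrier at ωB97M-V/def2-TZVP in eight of ten or more of these steps. This step's own sum, 34.3 kcal/mol, misses its barrier at ωB97M-V/def2-TZVP by 0.4 kcal/mol: within the allowance.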